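The bonds to be made and broken are read from the labels of the reaction as drawn: `C[C:5](=[CH2:9])[CH-:3][N+:4]#[C:1]c1ccccc1F>>C[C:5]1=[CH:3][N:4]=[C:1](c2ccccc2F)[CH2:9]1`. As drawn, from left to right, this step is a 1,5-electrocyclisation of a C-vinyl nitrile ylide. C1-C9 is the one new bond, and no pair of atoms bonded on the left stands apart on the right, so no bond is lost outright. The two molecules are isomers. The reactant is an open chain with formal charges of opposite sign on neighbouring atoms: C3, a carbon with one hydrogen, has the negative charge, and N4 has the positive charge. At one end of the chain, C9 is a methylene carbon double-bonded to C5, which carries a methyl group. At the other end, N4 is triple-bonded to C1, which carries a phenyl ring with fluorine at an ortho position. The product is a neutral ring of five atoms, four carbons and one nitrogen, closed through the new bond. C5-C9 drops to a single bond, which makes C9 a ring methylene carbon. C3-C5 rises to a double bond. C1-N4, triple on the left, is a double bond on the right. The formal charges on C3 and N4 are gone. Each reaction energy is the difference between the reactant and the product, each at its lowest located minimum: what the product side has, less what the reactant side has; a single level serves throughout, B3LYP-D3(BJ)/def2-SVP in the gas phase, for geometries and harmonic frequencies too; in this class one molecule becomes another. A correction of +1.7 kcal/mol leads from this step's reaction energy of -43.0 kcal/mol in electronic energy to -41.3 kcal/mol with zero-point energy. The correction is a change in zero-point energy, the energy that every vibration keeps even at absolute zero: as many molecules leave as entered, and what changes is how stiff the vibrations are. For the 14,077 computed steps of whatever class in which one molecule becomes another, the largest with 26 non-hydrogen atoms, the correction has a median of 0.0 kcal/mol, and four in five lie between -0.9 kcal/mol and +1.8 kcal/mol; where no class is known, nothing is added to the electronic reaction energy; keep a margin of 1.8 kcal/mol. Counting this class alone, 99 steps give a median correction of +1.9 kcal/mol, four in five between +1.6 kcal/mol and +2.1 kcal/mol; this step's own correction lies inside that range. The reaction energy with zero-point energy of a further step of this class is estimated by its electronic reaction energy plus 1.9 kcal/mol, the margin being 0.3 kcal/mol, that range's farthest reach from its median; both margins are on the correction between the two kinds of energy, neither on the level's own error. Worked on this step, the rule by the count of molecules keeps -43.0 kcal/mol; computed: -41.3 kcal/mol; 1.7 kcal/mol apart, inside the count's margin of 1.8 kcal/mol. The class's rule on this step: -43.0 kcal/mol plus 1.9 kcal/mol gives -41.1 kcal/mol, 0.2 kcal/mol from the computed -41.3 kcal/mol, inside the class's margin of 0.3 kcal/mol; the nearer estimate is the class's. On the same geometries the more reliable ωB97M-V/def2-TZVP gives this step an electronic reaction energy of -50.7 kcal/mol.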